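A: The bonds to make and break, read off `Nc1ncnc2c1ncn2[C@H]1O[C@@H](CNC(=O)[CH2:4])[C@H](O)[C@@H]1O.COC(=O)[CH:5]=[CH2:3]>>COC(=O)[CH:5][CH2:3][CH2:4]C(=O)NC[C@@H]1O[C@H](n2cnc3c(N)ncnc32)[C@@H](O)[C@H]1O`: C4-C3 forms, and the double bond C3-C5 drops to a single bond. No bond breaks outright.

B: What sits on those atoms?

A: C4 is a methylene carbon with one unpaired electron, bonded to the amide carbonyl carbon. C3 is the terminal methylene carbon of the methyl acrylate, and C5 carries the ester group. The amide nitrogen is linked through another methylene to the sugar ring, which bears the adenine. In the product, the unpaired electron stands on C5, beside the ester group.

B: What class of step is that?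

A: The step is an attack of a carbon radical on an alkene that carries an acceptor group.

B: Then the open questions. How much does C3-C5 stretch at the transition state, and how close do C4 and C3 come there?

A: Take C3-C5 in the three pictures: the structures show C3-C5 of length 1.33 Å at the reactant end, C3-C5 at 1.35 Å at the saddle and C3-C5 at 1.48 Å at the product end.

B: And the new bond?

A: The optimised structures have C4-C3 at 2.26 Å in the transition structure and C4-C3 at 1.53 Å at the path's end.

B: How high is the climb to that saddle point?

A: For the energies, gas-phase electronic energy is meant, measured from the partners' complex. Both energies and geometries were taken from OrbMol v2, which is a neural network potential. The step has a barrier of 7.7 kcal/mol. The barrier starts from a single conformer and arrangement of the partners, and a lower one is not ruled out.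

B: And where does the step finish?

A: The step closes with a reaction energy of -26.2 kcal/mol from one end of the path to the other. The potential imitates ωB97M-V/def2-TZVPD.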